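What barrier does the step `c1coc(/[CH:2]=[CH:8]/[CH:7]=[CH2:6])c1.C1COC([CH:5]=[O:3])O1>>c1coc([C@@H:2]2[CH:8]=[CH:7][CH2:6][C@@H:5](C3OCCO3)[O:3]2)c1` have at each level of theory, and how far does each value lie from the one at the level of the geometry?

Two bonds have to be made, C6-C5 and C2-O3, and nothing breaks outright. C5-O3 drops to a single bond, as do C6-C7 and C8-C2, and C7-C8 rises to a double bond. So the open chain of C2, C8, C7 and C6 closes with C5 and O3 into a six-membered ring, which keeps the five-membered oxygen ring on C2 and carries a five-membered ring with two oxygens on C5. The step drawn here, read from left to right, is a hetero-Diels-Alder reaction of a diene with a heterodienophile. The saddle point is exo, and there the reacting atoms form a ring of six atoms.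

The saddle point and the minima on both sides were optimised at B3LYP-D3(BJ)/def2-SVP in the gas phase, and every other level named below is a single point on those geometries. How high does the saddle point stand above the two separated molecules, and what is the energy of the reaction? What does each further level give for these two quantities?

Energies are given in electronic energy at B3LYP-D3(BJ)/def2-SVP in the gas phase and a barrier is counted from the separated molecules, unless something else is named. The calculation finds a barrier that comes to 11.4 kcal/mol above the separated molecules, in electronic energy at B3LYP-D3(BJ)/def2-SVP in the gas phase. For the reaction as a whole, it arrives at a reaction energy of -26.3 kcal/mol between the separate, relaxed molecules of the two sides, in electronic energy at B3LYP-D3(BJ)/def2-SVP in the gas phase.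

Start with a change of basis set alone, which brings in B3LYP-D3(BJ)/6-31G(d). This single point yields a barrier that comes to 11.0 kcal/mol above the separated molecules, in electronic energy at B3LYP-D3(BJ)/6-31G(d)//B3LYP-D3(BJ)/def2-SVP in the gas phase. Beside it stands a reaction energy of -25.5 kcal/mol between the separate, relaxed molecules of the two sides, in electronic energy at B3LYP-D3(BJ)/6-31G(d)//B3LYP-D3(BJ)/def2-SVP in the gas phase. In electronic energy in the gas phase, the change from B3LYP-D3(BJ)/def2-SVP to B3LYP-D3(BJ)/6-31G(d)//B3LYP-D3(BJ)/def2-SVP moves the barrier, counted from the separated molecules, by 0.4 kcal/mol: the two values count as about the same.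

The next single point, B3LYP/6-31G(d), stays with that basis set and carries no dispersion term. Here the step has a barrier that comes to 20.4 kcal/mol above the separated molecules, in electronic energy at B3LYP/6-31G(d)//B3LYP-D3(BJ)/def2-SVP in the gas phase. The two sides are separated by a reaction energy of -16.9 kcal/mol between the separate, relaxed molecules of the two sides, in electronic energy at B3LYP/6-31G(d)//B3LYP-D3(BJ)/def2-SVP in the gas phase. In electronic energy in the gas phase, the change from B3LYP-D3(BJ)/def2-SVP to B3LYP/6-31G(d)//B3LYP-D3(BJ)/def2-SVP raises the barrier, counted from the separated molecules, by 9.0 kcal/mol.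

Another functional on that same basis set is M06-2X/6-31G(d). The step now shows a barrier that comes to 14.4 kcal/mol above the separated molecules, in electronic energy at M06-2X/6-31G(d)//B3LYP-D3(BJ)/def2-SVP in the gas phase. With it comes a reaction energy of -34.0 kcal/mol between the separate, relaxed molecules of the two sides, in electronic energy at M06-2X/6-31G(d)//B3LYP-D3(BJ)/def2-SVP in the gas phase. In electronic energy in the gas phase, the change from B3LYP-D3(BJ)/def2-SVP to M06-2X/6-31G(d)//B3LYP-D3(BJ)/def2-SVP raises the barrier, counted from the separated molecules, by 3.0 kcal/mol.

Back on the basis set of the geometry, another functional gives a barrier that comes to 9.6 kcal/mol above the separated molecules, in electronic energy at PBE0-D3(BJ)/def2-SVP//B3LYP-D3(BJ)/def2-SVP in the gas phase. The reaction itself comes out with a reaction energy of -35.0 kcal/mol between the separate, relaxed molecules of the two sides, in electronic energy at PBE0-D3(BJ)/def2-SVP//B3LYP-D3(BJ)/def2-SVP in the gas phase. In electronic energy in the gas phase, the change from B3LYP-D3(BJ)/def2-SVP to PBE0-D3(BJ)/def2-SVP//B3LYP-D3(BJ)/def2-SVP lowers the barrier, counted from the separated molecules, by 1.8 kcal/mol.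

The remaining single point, ωB97X-D/def2-TZVP, brings in a new functional and a new basis set at once. For the saddle point, the calculation now has a barrier that comes to 19.4 kcal/mol above the separated molecules, in electronic energy at ωB97X-D/def2-TZVP//B3LYP-D3(BJ)/def2-SVP in the gas phase. The two ends of the step stand apart by a reaction energy of -26.3 kcal/mol between the separate, relaxed molecules of the two sides, in electronic energy at ωB97X-D/def2-TZVP//B3LYP-D3(BJ)/def2-SVP in the gas phase. In electronic energy in the gas phase, the change from B3LYP-D3(BJ)/def2-SVP to ωB97X-D/def2-TZVP//B3LYP-D3(BJ)/def2-SVP raises the barrier, counted from the separated molecules, by 8.0 kcal/mol.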